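Both paths begin from the same two molecules, the azide `C[N:6]=[N+:2]=[N-:5]` and the alkene `N#CC[CH:1]=[CH2:4]`. The azide is a chain of three nitrogens: N6 carries the methyl group, N2 stands in the centre and N5 is the terminal atom. As drawn, N2 bears the positive formal charge and N5 the negative one. The alkene has two carbons joined by the double bond: C1 carries the cyanomethyl side chain and C4 is the methylene end. In both paths each end of the nitrogen chain bonds to one alkene carbon, N2 gets no new partner, and a ring of five atoms closes. C1-C4 drops to a single bond, and N6-N2 drops to a single bond as well.

The fork lies in which carbon goes to which nitrogen. One way is drawn as `C[N:6]=[N+:2]=[N-:5].N#CC[CH:1]=[CH2:4]>>C[N:6]1[N:2]=[N:5][CH2:4][C@@H:1]1CC#N`. Here N6-C1 and N5-C4 form: the carbon with the side chain bonds to the nitrogen with the methyl group, and the product is `CN1N=NC[C@@H]1CC#N`. This is the substituted carbon at substituted nitrogen path. The other way is drawn as `C[N:6]=[N+:2]=[N-:5].N#CC[CH:1]=[CH2:4]>>C[N:6]1[N:2]=[N:5][C@@H:1](CC#N)[CH2:4]1`. Here N6-C4 and N5-C1 form: the carbon with the side chain bonds to the terminal nitrogen, and the product is `CN1C[C@H](CC#N)N=N1`. This is the substituted carbon at terminal nitrogen path.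

Three things are open. How far have the new bonds come at each transition state, how high is each barrier, and which path does the calculation favour?

Progress needs a measure, and here the bond orders are of Wiberg's kind, in the IAO basis, at B3LYP-D3(BJ)/def2-SVP. In both transition states the reacting atoms form a ring of five atoms. Start with the path that joins C1 to N6. N6-C1 has made 34% of its change in bond order at the transition state of the substituted carbon at substituted nitrogen path, and N5-C4 has made 38% of its change in bond order. Does one of these two bonds stand out at this saddle point? At the transition state of the substituted carbon at substituted nitrogen path, N5-C4 and N6-C1 are about equally far along.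

Now the path that joins C1 to N5. N6-C4 has made 37% of its change in bond order at the transition state of the substituted carbon at terminal nitrogen path, and N5-C1 has made 35% of its change in bond order. Do these two bonds differ in progress? N6-C4 and N5-C1 are about equally far along at the transition state of the substituted carbon at terminal nitrogen path.

Where on the path does each saddle point stand? The transition state is early in both paths. And the two paths compared with each other? The two paths are about the same in the mean share of their change in bond order that the two forming bonds have made and the synchronicity, all at the transition state.

How high is each barrier? The level is ωB97M-V/def2-TZVP//B3LYP-D3(BJ)/def2-SVP in the gas phase, the energies are given in electronic energy and a barrier is counted from the separated molecules, unless something else is named. In the calculation, going from the substituted carbon at terminal nitrogen path to the substituted carbon at substituted nitrogen path raises the barrier in electronic energy above the separated molecules at ωB97M-V/def2-TZVP//B3LYP-D3(BJ)/def2-SVP in the gas phase by 1.3 kcal/mol, from 16.9 kcal/mol to 18.2 kcal/mol.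

What does that mean for the fork? The substituted carbon at terminal nitrogen path is favoured over the substituted carbon at substituted nitrogen path, of the paths computed.

The two products have the same atoms and differ in which alkene carbon is bonded to N6. How do their energies compare? The reaction energy in electronic energy between the separate, relaxed molecules of the two sides at ωB97M-V/def2-TZVP//B3LYP-D3(BJ)/def2-SVP in the gas phase on the substituted carbon at terminal nitrogen path, -32.2 kcal/mol, and that on the substituted carbon at substituted nitrogen path, -31.4 kcal/mol, are about the same.

One more pair of barriers remains for the reader to set beside these. The calculation also has an 11.1 kcal/mol barrier in electronic energy above the separated molecules at B3LYP-D3(BJ)/def2-SVP in the gas phase on the substituted carbon at terminal nitrogen path. For the rival path it has a 12.1 kcal/mol barrier in electronic energy above the separated molecules at B3LYP-D3(BJ)/def2-SVP in the gas phase on the substituted carbon at substituted nitrogen path.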